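What can be read off the drawing before any energy is asked for? In `CC(C)(C)/[CH:1]=[N+:5](/C)[O-:7]` the carbon C1 carries a tert-butyl group and a hydrogen, N5 carries a methyl group and a formal positive charge, and O7 carries the formal negative charge. In `FC(F)(F)[C:3]#[CH:8]` the carbon C3 carries the trifluoromethyl group, and C8 has only a hydrogen. The product `CC(C)(C)[C@H:1]1[N:5](C)[O:7][CH:8]=[C:3]1C(F)(F)F` shows where the atoms end up. C1-C3 forms and O7-C8 forms, C1-N5 drops to a single bond, C3-C8 drops to a double bond, and the reacting atoms make up a ring of five atoms at the transition state.

How high should the climb be? The forecaster reasoned that the trifluoromethyl group would make the alkyne a good partner for the nitrone. It reasoned that the two large groups on the joining carbons should cost something, and that the bending of the linear alkyne should cost something too. The forecaster thought that trading two pi bonds for two sigma bonds should release a great deal of energy.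

A convention has to be fixed before a number means anything: energies are given in electronic energy at ωB97M-V/def2-TZVP//B3LYP-D3(BJ)/def2-SVP in the gas phase, unless something else is named, and a barrier is counted from the separated molecules. For this saddle point the calculation gives a 10.0 kcal/mol barrier in electronic energy above the separated molecules at ωB97M-V/def2-TZVP//B3LYP-D3(BJ)/def2-SVP in the gas phase. On the height of the climb, the blind forecast of 17.0 kcal/mol for the barrier in electronic energy above the separated molecules at ωB97M-V/def2-TZVP//B3LYP-D3(BJ)/def2-SVP in the gas phase lies 7.0 kcal/mol over the calculated value. The two sides of the equation are separated by a -58.6 kcal/mol reaction energy in electronic energy between the separate, relaxed molecules of the two sides at ωB97M-V/def2-TZVP//B3LYP-D3(BJ)/def2-SVP in the gas phase. The blind forecast of -46.0 kcal/mol for the reaction energy in electronic energy between the separate, relaxed molecules of the two sides at ωB97M-V/def2-TZVP//B3LYP-D3(BJ)/def2-SVP in the gas phase lies 12.6 kcal/mol over the calculated value.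

Which kind of energy is meant? With the vibrations counted at rest, going from electronic energy to electronic energy with zero-point energy at B3LYP-D3(BJ)/def2-SVP in the gas phase raises the barrier, counted from the separated molecules, by 1.2 kcal/mol. One kind further, going from electronic energy to enthalpy at B3LYP-D3(BJ)/def2-SVP in the gas phase moves the barrier, counted from the separated molecules, by 0.8 kcal/mol, which counts as about the same. The next kind yields a 23.6 kcal/mol barrier in free energy (harmonic, 1 atm) above the separated molecules at ωB97M-V/def2-TZVP//B3LYP-D3(BJ)/def2-SVP in the gas phase. How are the softest vibrations to be handled? In the treatment after Grimme each vibration's entropy lies between that of a harmonic oscillator and that of a free rotor, closer to the rotor the softer the vibration, while zero-point energy and enthalpy stay harmonic. Handled that way, the saddle point has a 24.6 kcal/mol barrier in free energy (low modes after Grimme, 1 atm) above the separated molecules at ωB97M-V/def2-TZVP//B3LYP-D3(BJ)/def2-SVP in the gas phase. With the other standard state it has a 22.7 kcal/mol barrier in free energy (low modes after Grimme, 1 M) above the separated molecules at ωB97M-V/def2-TZVP//B3LYP-D3(BJ)/def2-SVP in the gas phase.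

From where is the count taken? The two partners form a complex, and from it the same saddle point shows a 16.9 kcal/mol barrier in electronic energy above the complex of the two partners at ωB97M-V/def2-TZVP//B3LYP-D3(BJ)/def2-SVP in the gas phase. In free energy the count from that complex comes to a 19.5 kcal/mol barrier in free energy (harmonic, 1 atm) above the complex of the two partners at ωB97M-V/def2-TZVP//B3LYP-D3(BJ)/def2-SVP in the gas phase. How far apart do the two zeros lie at the level of the geometry? There counted from the complex of the two partners the barrier in electronic energy at B3LYP-D3(BJ)/def2-SVP in the gas phase is 9.5 kcal/mol higher than counted from the separated molecules. The depth of the complex is no sharp number here: in a double-zeta basis close partners borrow each other's basis functions, and that lowers both the complex and the transition state by a few kcal/mol against the separated molecules.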